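`Cl[C:1]([CH:7]=[CH2:8])=[CH2:2].C/[CH:3]=[CH:6]/C#N>>C[C@H:3]1[CH2:2][C:1](Cl)=[CH:7][CH2:8][C@@H:6]1C#N`

`Cl[C:1]([CH:7]=[CH2:8])=[CH2:2].C/[CH:3]=[CH:6]/[N+](=O)[O-]>>C[C@H:3]1[CH2:2][C:1](Cl)=[CH:7][CH2:8][C@@H:6]1[N+](=O)[O-]`

Read from left to right, both reactions drawn here are of one class: each is a Diels-Alder reaction.

The diene is the same in the cyano member and in the nitro member: a chain of four carbons, C2, C1, C7 and C8, with double bonds at C1-C2 and C8-C7 and a chlorine on C1. The second molecule in each is an alkene with its double bond at C6-C3, a methyl group on C3 and the two substituents trans across that bond. In both members two new carbon-carbon bonds form, C8-C6 and C2-C3, and no bond between two atoms is lost altogether. C1-C2, C8-C7 and C6-C3 each drops to a single bond, and C7-C1 rises to a double bond. One group is changed, the group on C6: a cyano group, joined through its carbon, in the cyano member, and a nitro group, joined through its nitrogen, in the nitro member. C6 is itself one of the atoms taking a new bond, so the changed group sits directly on a reacting atom. Each product is a cyclohexene, a ring of six carbons running C1, C2, C3, C6, C8, C7, with chlorine on C1, methyl on C3 and the cyano or nitro group on C6.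

Electronic energy and the level B3LYP-D3(BJ)/def2-SVP apply to every barrier here; both members' barriers are counted from the separated molecules; no structure is optimised anew in the solvent model: the geometries are the gas-phase ones; a gap is called only where it is larger than 1.0 kcal/mol. Each member's transition state is the endo one; the exo paths are not compared here. In the gas phase the barrier is 15.9 kcal/mol for the cyano member and 11.4 kcal/mol for the nitro member, a gap of 4.5 kcal/mol with the nitro member as the lower. The cyano member's barrier stands at 15.7 kcal/mol and the nitro member's at 11.1 kcal/mol in a conductor-like polarizable continuum model of toluene: the nitro member has the lower barrier, by 4.6 kcal/mol. The barriers move by -0.2 kcal/mol for the cyano member and by -0.3 kcal/mol for the nitro member between the gas phase and the conductor-like model of toluene; taken as the nitro member's barrier less the cyano member's, the gap is -4.5 kcal/mol in the gas phase and -4.6 kcal/mol in the conductor-like model of toluene, a move of 0.1 kcal/mol. Over 3,493 counted pairs, made of 3,736 reactions of this class, a barrier's move has a median size of 0.4 kcal/mol, a gap's move one of 0.2 kcal/mol, and eight of ten gaps move by no more than 0.5 kcal/mol; among the 2,041 pairs with a called gap in the gas phase the order is the same in the conductor-like model of toluene for 1,891, the other way round for none and too close to call for 150; the count takes in this pair too. If a further pair of this class is in question, the estimate of the gap in the conductor-like model of toluene is the gap in the gas phase, to within 0.5 kcal/mol in eight cases of ten; the barriers themselves move at least twice as far: 0.4 kcal/mol in the median against 0.2 kcal/mol; what is counted is what the change of medium does to a pair's gap, not the error of the continuum model. With 0.1 kcal/mol, the move of this pair's gap lies within the allowance of 0.5 kcal/mol; the order of the two holds, with the nitro member the lower in the gas phase as in the conductor-like model of toluene.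

How often such an estimate holds was counted on some computed cases of the class; for further cases it may hold less often.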